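Question: `[H]/[N:6]=[C:1](N)/[C:2](N)=[NH+:5]\[CH2-:8].O[CH3:7]>>N[C:1]([NH2:6])=[C:2](N)[NH:5][CH2:8][CH2:7]O` Of the bonds that form or break as drawn, has the bond between the methyl carbon and a hydrogen of the alcohol come furthest at the transition state?

Answer: One molecule is drawn with an imine nitrogen, two amino groups and a charged methylene end on an iminium nitrogen; the other is a small alcohol. C7-C8 forms, N6-H7 forms and C7-H7 breaks. By name, partner A is `[H]/[N:6]=[C:1](N)/[C:2](N)=[NH+:5]\[CH2-:8]`, which bears C1, C2, N5, N6 and C8, and partner B is `[CH3:7]O`, which bears H7 and C7. For the carbon chain and the alcohol alike, where the path begins, the two partners lie side by side in one complex.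

Reactant end of the path, transition state, product end: in that order, the Wiberg orders (IAO basis, at B3LYP-D3(BJ)/def2-SVP) of the bonds that change: C7-C8 0.00, 0.22, 1.00; N6-H7 0.02, 0.46, 0.88; C7-H7 0.93, 0.43, 0.00; C8-N5 1.49, 1.48, 1.01; C1-N6 1.62, 1.36, 1.13; C2-C1 1.14, 1.34, 1.59; as drawn, C2-N5 also changes, from a double to a single bond.

H7 is a hydrogen on the carbon that bears the hydroxyl group, and C8 is the methylene end: among the bonds that form or break the one furthest along at the transition state is C7-H7, which breaks, at 53% of its change in bond order; the one least far along is C7-C8, which forms, at 22%. The synchronicity at the transition state is 0.76: it is counted only over the bonds that form or break (C7-C8, N6-H7 and C7-H7), not over those that only change their order, and 1 would mean that all of them have gone through the same share of their change in bond order.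

Atom by atom, the IAO charge, at B3LYP-D3(BJ)/def2-SVP, in e at the reactant end of the path, the transition state, the product end: C8 -0.27, -0.12, -0.12; C7 -0.17, -0.27, -0.02; H7 0.16, 0.21, 0.26; N6 -0.58, -0.53, -0.51; C1 0.24, 0.23, 0.22; C2 -0.01, -0.05, 0.00; N5 -0.10, -0.17, -0.40.

C8 is drawn with the negative formal charge, next to the positively drawn N5, and on the way to the transition state C8 has become more positive by 0.15 e: the largest such shift among the named atoms. The molecule with the two amino groups is drawn with one positive and one negative formal charge, and partner A as a whole bears a net charge of +0.10 e at the transition state: it has given up that much negative charge to the other partner. Reactant end of the path, transition state, product end: in that order, the sum of the Wiberg orders of the changing bonds that end at one atom: C8 (C7-C8 and C8-N5): 1.49, 1.70, 2.01, the transition state's neither the lowest nor the highest of the three by as much as 0.10.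

For the step that joins the methylene end to the alcohol carbon, the calculation finds a barrier of 36.6 kcal/mol in electronic energy above the separated molecules at ωB97M-V/def2-TZVP//B3LYP-D3(BJ)/def2-SVP in the gas phase.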